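In the substrate `c1cnc(c2c1cc(CNC(=O)[C@@H]1CC(CC)(CC)c3n1c(c(n[c:6]3[Cl:4])NC1CCC1)=O)cc2)N`, C6 carries Cl4, and its two other neighbours are a ring nitrogen and the ring carbon shared by the two fused rings. That shared carbon is bonded in turn to the ring carbon with the two ethyl groups. In the dimethylamine `C[NH:7]C`, N7 carries two methyl groups and one hydrogen. The reaction as drawn is `n12c(=O)c(n[c:6]([Cl:4])c1C(C[C@H]2C(NCc1ccc2c(nccc2c1)N)=O)(CC)CC)NC1CCC1.C[NH:7]C>>c1(CNC(=O)[C@H]2n3c(C(CC)(C2)CC)[c:6](nc(NC2CCC2)c3=O)[NH+:7](C)C)cc2c(c(N)ncc2)cc1.[Cl-:4]`. Comparing the two sides, C6-N7 forms and C6-Cl4 breaks in the same step. On the right, N7 carries its hydrogen and both methyl groups and bears a formal positive charge, and Cl4 stands apart as an anion. In kind, the step is an attack of a neutral amine at a chlorine-bearing heteroaryl carbon.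

How high is the barrier of this step? Is that height one number, or does it depend on the kind of energy and on the place from which it is counted? In this discussion, energies are gas-phase electronic energy, measured from the isolated molecules, unless noted. The origin of both geometries and energies is a neural network potential, OrbMol v2. The calculation gives the step a barrier that comes to 32.9 kcal/mol above the separated molecules, in electronic energy. One initial conformer underlies the barrier.

What becomes of that figure once electronic energy gives way to free energy? The treatment of low modes after Grimme gives each vibration an entropy between that of a harmonic oscillator and that of a free rotor, closer to the rotor the softer the vibration, and it leaves zero-point energy and enthalpy harmonic. With that treatment, the saddle point carries a barrier that comes to 46.0 kcal/mol above the separated molecules, in free energy (1 atm, 298 K, low modes after Grimme). The barrier measured from the separate molecules climbs by 13.1 kcal/mol when free energy replaces electronic energy.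

From where is the barrier counted? The two partners can be taken as two molecules apart or as one bound pair on the reactant side. From the two partners' complex the electronic barrier is 6.1 kcal/mol higher than from the separated molecules. The calculation then assigns the step a barrier that comes to 39.0 kcal/mol above the two partners' complex, in electronic energy. In free energy, the saddle point has a barrier that comes to 40.3 kcal/mol above the complex of both partners, in free energy.

Where does the step lead? This step has a -12.6 kcal/mol reaction energy from the first minimum to the last, with the products still together as an ion pair (a count that starts at the reactant complex), in electronic energy. The potential was fitted to ωB97M-V/def2-TZVPD. The energy of the saddle point was lowered by three tenths of a kcal/mol, a shift fitted to DFT on like steps.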